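`CO[C:7]1=[C:5](OC)[C@H:9](COC(C)=O)[C:4]1=O`

Let us start from what the board shows. We have a four-membered ring with a ketone in it. C4 is the carbonyl carbon. C7 and C5 each bear a methoxy group, and they share the ring double bond. C9 lies between C5 and C4, and it bears one hydrogen and an acetoxymethyl group. Here is the whole step: `CO[C:7]1=[C:5](OC)[C@H:9](COC(C)=O)[C:4]1=O>>CO[C:7](/[C:5](OC)=[CH:9]/COC(C)=O)=[C:4]=O`. Reading across, we see C4-C9 break. C4-C7 rises to a double bond, which leaves C4 as the central carbon of a ketene. C5-C9 rises to a double bond, and C7-C5 drops to a single bond.

The step drawn here, read from left to right, is an electrocyclic ring opening of a cyclobutenone to a vinylketene.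

What height should we write down for this? The forecaster reasoned that a cyclobutenone of this substitution pattern should open under moderate heating. It expected a barrier to match. For the far side of the step, it reasoned that opening the small ring should pay, and that losing the enone conjugation and forming a ketene should cost. The forecaster expected the open form to lie above the ring.

Before any energy goes on the board, we fix the convention: energies are given in electronic energy at ωB97M-V/def2-TZVP//B3LYP-D3(BJ)/def2-SVP in the gas phase, unless something else is named, and a barrier is counted from the reactant at its lowest located minimum. The calculation arrives at a barrier in electronic energy above the reactant at its lowest located minimum at ωB97M-V/def2-TZVP//B3LYP-D3(BJ)/def2-SVP in the gas phase that comes to 29.0 kcal/mol. The blind forecast of 27.0 kcal/mol for the barrier in electronic energy above the reactant at its lowest located minimum at ωB97M-V/def2-TZVP//B3LYP-D3(BJ)/def2-SVP in the gas phase was 2.0 kcal/mol too low, which counts as a hit.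

Now we walk through the kinds of energy, starting from that bare electronic number. Zero-point energy comes next, and we write a barrier in electronic energy with zero-point energy above the reactant at its lowest located minimum at ωB97M-V/def2-TZVP//B3LYP-D3(BJ)/def2-SVP in the gas phase that comes to 27.5 kcal/mol. Beside it goes a barrier in enthalpy above the reactant at its lowest located minimum at ωB97M-V/def2-TZVP//B3LYP-D3(BJ)/def2-SVP in the gas phase that comes to 27.4 kcal/mol.

Next comes the quantity that enters the rate of a step: the height of the transition state over the reactant with all thermal terms included. Our first entry of that kind is a barrier in free energy (harmonic, 1 atm) above the reactant at its lowest located minimum at ωB97M-V/def2-TZVP//B3LYP-D3(BJ)/def2-SVP in the gas phase that comes to 28.0 kcal/mol. Changing the treatment of the low modes gives a barrier in free energy (low modes after Grimme, 1 atm) above the reactant at its lowest located minimum at ωB97M-V/def2-TZVP//B3LYP-D3(BJ)/def2-SVP in the gas phase that comes to 27.7 kcal/mol. Then we move the standard state, and the board carries a barrier in free energy (harmonic, 1 M) above the reactant at its lowest located minimum at ωB97M-V/def2-TZVP//B3LYP-D3(BJ)/def2-SVP in the gas phase that comes to 28.0 kcal/mol. With both changes made, we write a barrier in free energy (low modes after Grimme, 1 M) above the reactant at its lowest located minimum at ωB97M-V/def2-TZVP//B3LYP-D3(BJ)/def2-SVP in the gas phase that comes to 27.7 kcal/mol.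

From where do we count? The path has a reactant end of its own. Counted from there, we find a barrier in electronic energy above the minimum at the reactant end of the path at ωB97M-V/def2-TZVP//B3LYP-D3(BJ)/def2-SVP in the gas phase that comes to 29.0 kcal/mol.

Where does the step lead us? The path ends with a 19.4 kcal/mol reaction energy in electronic energy between the minima at the two ends of the path at ωB97M-V/def2-TZVP//B3LYP-D3(BJ)/def2-SVP in the gas phase. The board also carries an 18.2 kcal/mol reaction energy in electronic energy between the minima at the two ends of the path at B3LYP-D3(BJ)/def2-SVP in the gas phase. The final entry is a 17.2 kcal/mol reaction energy in electronic energy between the separate, relaxed molecules of the two sides at ωB97M-V/def2-TZVP//B3LYP-D3(BJ)/def2-SVP in the gas phase. The blind forecast of 4.0 kcal/mol for the reaction energy in electronic energy between the separate, relaxed molecules of the two sides at ωB97M-V/def2-TZVP//B3LYP-D3(BJ)/def2-SVP in the gas phase was 13.2 kcal/mol too low.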